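`COC(=O)[N-:9][N+:5](C)=[CH2:1].Br[C:3]#[CH:4]`

The bonds at stake are C1-C4, N9-C3, C1-N5 and C4-C3, in the reaction `COC(=O)[N-:9][N+:5](C)=[CH2:1].Br[C:3]#[CH:4]>>COC(=O)[N:9]1[N:5](C)[CH2:1][CH:4]=[C:3]1Br`. The step drawn here, read from left to right, is a 1,3-dipolar cycloaddition of an azomethine imine to an alkyne.

What does the azomethine imine look like as drawn? In `[CH2:1]=[N+:5](C)[N-:9]C(=O)OC` three heavy atoms form the reacting chain: C1, N5 and N9. C1 is a methylene end, doubly bonded to N5. N5 carries a methyl group and the formal positive charge, and a single bond joins it to N9. N9 carries the formal negative charge and a methoxycarbonyl group, attached through its carbonyl carbon.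

What does the alkyne bring? In `[CH:4]#[C:3]Br` a triple bond joins C3 and C4. C3 bears the bromine and C4 bears the hydrogen, which makes this a terminal alkyne with a halogen at its other carbon.

Which ends meet? The methylene end C1 joins the hydrogen-bearing carbon C4, and the nitrogen N9 joins the bromine-bearing carbon C3. Two bonds form, C1-C4 and N9-C3, and no bond breaks.

What happens to the multiple bonds? C1-N5 drops to a single bond. C4-C3 drops from a triple to a double bond.

What is new in the product? `COC(=O)[N:9]1[C:3](Br)=[CH:4][CH2:1][N:5]1C` holds a five-membered ring, closed by the two new bonds, and it carries no formal charge. C3 now bears both the bromine and N9, while C1 has become a ring methylene between N5 and C4. The methyl group and the methoxycarbonyl group stay on their nitrogens.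

Geometries from B3LYP-D3(BJ)/def2-SVP; on them electronic energies in the gas phase, barriers from the separated molecules. The barrier of this step: 13.4 kcal/mol at B3LYP/def2-SVP; 5.1 kcal/mol at B3LYP-D3(BJ)/def2-SVP; the move, -8.3 kcal/mol. Its class, 53 steps computed alike, has a median of -7.6 kcal/mol for that change, with eight of ten from -9.3 kcal/mol to -6.8 kcal/mol: this step lies inside that span. In eight of ten or more of these steps the class's median, added to the barrier at B3LYP/def2-SVP, gave the barrier at B3LYP-D3(BJ)/def2-SVP to within 1.7 kcal/mol: on a next step of the class computed alike allow for that much. On this step itself 13.4 kcal/mol with the median added gives 5.8 kcal/mol, 0.7 kcal/mol from the 5.1 kcal/mol at B3LYP-D3(BJ)/def2-SVP: within that allowance.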